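The question is which bonds change in this step, how far each has come at the transition state, and how high the barrier is.

In the reaction `CC(C)[N-:4]/[N+:1](C)=[N:9]/C.Cl[C:8]#[CH:7]>>CC(C)[N:4]1[N:1](C)[N:9](C)[CH:7]=[C:8]1Cl`, N4 carries an isopropyl group and a formal negative charge, N1 carries a methyl group and a formal positive charge, and N9 carries a methyl group. On the other reactant, C8 bears the chlorine and C7 bears the hydrogen. Partner A is `C/[N:9]=[N+:1](\C)[N-:4]C(C)C`, which bears N1, N4 and N9, and partner B is `[CH:7]#[C:8]Cl`, which bears C7 and C8. The step drawn here, read from left to right, is a 1,3-dipolar cycloaddition of an azimine to an alkyne.

Two bonds form, N9-C7 and N4-C8, and they close a ring of five atoms: N1, N4, C8, C7 and N9. In the drawn product, N9-N1 drops to a single bond and C7-C8 goes from a triple to a double bond.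

The forecaster reasoned that N4 would be the nucleophilic terminus because it would carry the bulk of the negative charge and a branched alkyl group. It reasoned that C8 would be the more electrophilic end of the alkyne because the chlorine would withdraw from its own carbon. The forecaster concluded that N4-C8 would be further along than N9-C7 at the transition state and clearly the shorter of the two. The forecaster thought the azimine a reactive dipole with a small frontier gap to the alkyne, and it expected charge transfer from the negative terminus to ease the barrier.

The optimised saddle point has 2.09 Å for N9-C7 and 2.30 Å for N4-C8 at the transition state. The forecast of 2.35 Å for N9-C7 was 0.26 Å too long. For the second distance, the forecast of 2.15 Å for N4-C8 was 0.15 Å too short, which counts as a hit.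

How far has each bond come? Here bond orders are Wiberg bond orders in the IAO basis and charges are IAO charges, at B3LYP-D3(BJ)/def2-SVP. In the calculation, N9-C7 has made 33% of its change in bond order at the transition state, and N4-C8 has made 28% of its change in bond order. Comparing the two bonds, the blind forecast that N4-C8 would be further along than N9-C7 at the transition state does not hold: N9-C7 and N4-C8 are about equally far along at the transition state. The two forming bonds have made 30% of their change in bond order on average at the transition state, and the saddle point is early. The bonds that lose order stand at a bond order of 1.28 for N9-N1 at the transition state, a bond order of 1.35 for N1-N4 and a bond order of 2.45 for C7-C8. Along the path the bonds change in one stage.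

Which partner gives electrons? Partner A has given up 0.13 e of charge at the transition state, and partner B has taken up 0.13 e of charge at the transition state. Between the frontier orbitals, the gap from the HOMO of partner B to the LUMO of partner A at B3LYP-D3(BJ)/def2-SVP, 6.9 eV, is larger than the gap from the HOMO of partner A to the LUMO of partner B at B3LYP-D3(BJ)/def2-SVP, 6.5 eV.

How high is the barrier? For the energies, energies are given in electronic energy at ωB97M-V/def2-TZVP//B3LYP-D3(BJ)/def2-SVP in the gas phase, unless something else is named, and a barrier is counted from the complex of the two partners. The calculation gives a barrier of 21.0 kcal/mol in electronic energy above the complex of the two partners at ωB97M-V/def2-TZVP//B3LYP-D3(BJ)/def2-SVP in the gas phase. The blind forecast of 13.0 kcal/mol for the barrier in electronic energy above the complex of the two partners at ωB97M-V/def2-TZVP//B3LYP-D3(BJ)/def2-SVP in the gas phase was 8.0 kcal/mol too low.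

Where does the step end? The path closes with a reaction energy of -48.6 kcal/mol in electronic energy between the minima at the two ends of the path at ωB97M-V/def2-TZVP//B3LYP-D3(BJ)/def2-SVP in the gas phase.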